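Question: for the rearrangement `c1[nH]nn[c:8]1[C:1]#[N:3]>>c1[nH]nn[c:8]1[N+:3]#[C-:1]`, describe how the bonds change along the path, where the transition state lies and how high the barrier is.

The bonds change in a ring of three atoms: C8, C1 and N3. C8 is a carbon of the five-membered triazole ring, and in the reactant `[N:3]#[C:1][c:8]1c[nH]nn1` it carries the cyano group through C1, with N3 at the outer end of that group. In the product `[C-:1]#[N+:3][c:8]1c[nH]nn1` the same two atoms are attached the other way round. N3 now sits on C8 and bears a formal positive charge, and C1 is the outer atom with a formal negative charge. Read off the drawn structures, two bonds are exchanged. N3-C8 forms. C1-C8 breaks. The link between N3 and C1 is drawn as a triple bond on both sides, and the triazole ring with its N-H bond is drawn unchanged.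

Three things are open. Do the bonds change in one go or in separate phases? Where on the path does the transition state come? How high does the energy stand there?

Two conventions are needed for the answer. On the bonds, by bond order is meant the Wiberg bond order in the IAO basis. On the energies, energies are given in electronic energy at B3LYP-D3(BJ)/def2-SVP in the gas phase, unless something else is named, and a barrier is counted from the minimum at the reactant end of the path.

The walk starts at the reactant end, and what there is to look at is the distance from N3 to C8 set against the bond that still holds C1 on the ring. The calculation gives that at 2% of the stretch of the path in which the bonds change the electronic energy at B3LYP-D3(BJ)/def2-SVP in the gas phase is 44.3 kcal/mol above the minimum at the reactant end of the path, with N3-C8 at 2.16 Å (bond order 0.06), C1-C8 at 1.47 Å (0.99).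

As to the course between the two ends, along the path the bonds change in one stage. For each of the two bonds the calculation also gives a midpoint of its own change. N3-C8 is half changed at 41% of the stretch of the path in which the bonds change. C1-C8 is half changed at 49% of that stretch.

Where is the top of the path? The calculation finds that the transition state comes at 34% of that stretch. The three-membered ring of C8, C1 and N3 is the thing to inspect at that place: at 34% of the stretch of the path in which the bonds change the electronic energy at B3LYP-D3(BJ)/def2-SVP in the gas phase is 62.0 kcal/mol above the minimum at the reactant end of the path, with N3-C8 at 1.77 Å (bond order 0.43), C1-C8 at 1.58 Å (0.75). On its position, judged by how far the bond changes have come, the transition state is early.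

For the height, the calculation gives a 62.0 kcal/mol barrier in electronic energy above the minimum at the reactant end of the path at B3LYP-D3(BJ)/def2-SVP in the gas phase. A second treatment of the energy on the same geometries gives a 58.0 kcal/mol barrier in electronic energy above the minimum at the reactant end of the path at ωB97M-V/def2-TZVP//B3LYP-D3(BJ)/def2-SVP in the gas phase.

What remains is the product end of the stretch, where the same two distances are looked at again, now with N3 as the atom on C8 and C1 as the atom moving out. There the calculation gives that at 97% of the stretch of the path in which the bonds change the electronic energy at B3LYP-D3(BJ)/def2-SVP in the gas phase is 41.0 kcal/mol above the minimum at the reactant end of the path, with N3-C8 at 1.41 Å (bond order 0.97), C1-C8 at 2.23 Å (0.06).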